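Look at what the forecaster had in front of it: the structures, the bonds that change, the level, the medium and what was asked. What it could not see was any number from the calculation. You get the same view, so here is the reaction: `[C@@H]1([C@@]2(OC2)CC[C@H]2[C@H](C2(C)C)[C@H]1[C:7](=[CH2:5])C=O)C=O.C[N:1](C)[CH2:4]>>C(=O)[C@H]1[C@@]2(OC2)CC[C@@H]2C([C@@H]2[C@H]1[C:7](C=O)[CH2:5][CH2:4][N:1](C)C)(C)C`. The step is an addition of a carbon radical at the methylene end of an alkene that bears a carbonyl group.

What can you read off the drawing? In the substrate, C5 is the methylene end of the alkene, and C7 bears the aldehyde group and a ring carbon. In the dimethylaminomethyl radical, the radical carbon C4 is bonded to N1. C5-C4 forms, and C5-C7 becomes a single bond. In the product, C7 is the radical carbon.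

So what would you reason from there? The forecaster reasoned that the polar match was very good. It reasoned that the nitrogen lone pair would make the radical strongly nucleophilic, and that the aldehyde group would lower the acceptor orbital of the alkene. The forecaster expected a strongly exothermic step with an early transition state. It reasoned that the favourable polar match should stretch C5-C4 slightly. What about the barrier? The forecaster assumed that the two partners would be bound to each other by dispersion and by contacts with the carbonyl groups. The forecaster expected part of that binding to be given up in reaching the attacking geometry, and that cost should appear in the barrier.

Now to the calculation: gas-phase electronic energy is meant, counted from the partners' complex. The origin of both energies and geometries is the neural network potential OrbMol v2.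

How high is the climb, then? The computation returns a barrier of 3.5 kcal/mol. The blind forecast of 5.0 kcal/mol for the barrier turned out 1.5 kcal/mol too high. A single arrangement and conformer of the partners was followed, and a lower one is not ruled out.

And the energy of the whole step? Next comes a -24.9 kcal/mol reaction energy, from the first minimum to the last.

Now you turn to the geometry, and you begin with the two bonds beside the reacting carbons. The optimised structures have C5-C7 at 1.33 Å in the path's first minimum, with N1-C4 of length 1.38 Å at the path's reactant end. On the other side of the barrier, you find C5-C4 measuring 1.55 Å at the path's end, C5-C7 measuring 1.48 Å at the product end of the path and N1-C4 measuring 1.45 Å at the product end.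

What does the picture between them look like? It has C5-C7 of length 1.36 Å in the transition structure, with N1-C4 at 1.37 Å in the transition structure. And the forming bond itself? The saddle point has C5-C4 of length 2.42 Å at the transition state. The forecast of 2.35 Å for C5-C4 lay 0.07 Å too short. The potential stands in for ωB97M-V/def2-TZVPD.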